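Start with the ring of atoms in which the bonds change, and read it off the reaction as drawn: `COC(=O)[C:2](C#N)=[N+:9]=[N-:1].C[C:8]#[C:6]C#N>>COC(=O)[C@@:2]1(C#N)[N:9]=[N:1][C:6](C#N)=[C:8]1C`. The step drawn here, read from left to right, is a 1,3-dipolar cycloaddition of a diazo compound to an alkyne. Which atoms make up that ring? At the saddle point the reacting atoms form a ring of five atoms: C2, N9 and N1 from the diazo compound `COC(=O)C(C#N)=[N+]=[N-]`, and C8 and C6 from the alkyne `CC#CC#N`.

What does each molecule bring to the ring? In the diazo compound, C2 carries a methyl ester group and a cyano group, and it is double-bonded to N9. N9 bears the formal positive charge, and the terminal N1 bears the formal negative charge. In the alkyne, C8 and C6 are the two carbons of the triple bond. C8 bears a methyl group, and C6 bears a cyano group, the second cyano group of this step.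

Which bonds form? There are two, C2-C8 and N1-C6, and each links one end of the diazo unit to one end of the triple bond. C2-C8 joins the carbon with the ester and cyano groups to the carbon with the methyl group. N1-C6 joins the terminal nitrogen to the carbon with the cyano group.

And what breaks? As drawn, no bond breaks outright. C2-N9 drops to a single bond, and C8-C6 drops to a double bond. N9-N1 is drawn double on both sides of the arrow. The formal charges on N9 and N1 are gone in the product.

Where does each group end up? The product is `COC(=O)[C@@:2]1(C#N)[N:9]=[N:1][C:6](C#N)=[C:8]1C`, a five-membered ring with one nitrogen-nitrogen double bond and one carbon-carbon double bond. C2 is now bonded to N9 and C8, keeps its ester and cyano groups, and is drawn with a defined configuration. C6 holds its cyano group and is bonded to N1. C8 holds its methyl group and is bonded to C2.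

Now follow the path from the saddle point down to both ends. Counted from the complex of the two partners, the energies are electronic, at B3LYP-D3(BJ)/def2-SVP in the gas phase; how far a bond has come is measured by the share made of its change in Wiberg bond order from end to end of the path. The step has a barrier of 27.2 kcal/mol and a reaction energy of -23.8 kcal/mol. The saddle point has C2-C8 at 2.21 Å (bond order 0.32) and N1-C6 at 2.20 Å (bond order 0.30). 30%: so far, on the mean, the two forming bonds have come at the saddle point; over 233 steps of the class, computed alike, the median is 27%, and the middle eight tenths run from 23% to 30%: this step lies at the upper edge of that span, within a point of its end. Cut in two at their median reaction energy, -44.0 kcal/mol, these steps part so: the more downhill half has its saddle points at a median of 25%, the other half at 28%: in this class the bonds have come less far at the saddle points of the more downhill steps; this step is of the less downhill half. From class to class: of the 87 classes computed alike, the third whose median reaction energies are the most downhill (-107.9 kcal/mol to -31.5 kcal/mol) has its classes' saddle points at a median of 27%, the middle third 39%, the third at the uphill end (-9.5 kcal/mol to +39.7 kcal/mol) 51%; this step's class, at -44.0 kcal/mol, is of the first third; for related steps textbooks know this direction, the more downhill the earlier the saddle point, as the Hammond postulate. Within 4 points of the median of this step's class: there lie eight of ten or more of its steps, and so much a next step of the class has to allow for; less far the more downhill that next step is. This step's reaction energy is better taken from ωB97M-V/def2-TZVP, which on the same geometries gives -31.5 kcal/mol. At ωB97M-V/def2-TZVP the median reaction energy for this step's class would be about -49 kcal/mol in place of -44.0 kcal/mol.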